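`C/[N+:2]([CH2-:8])=[CH:9]\C#N.CS(=O)(=O)/[CH:3]=[CH:5]/C>>CS(=O)(=O)[C@H:3]1[CH2:8][N:2](C)[C@@H:9](C#N)[C@@H:5]1C`

`C/[N+:2]([CH2-:8])=[CH:9]\C#N.C/[CH:5]=[CH:3]/C=O>>C[N:2]1[CH2:8][C@H:3](C=O)[C@@H:5](C)[C@@H:9]1C#N`

The two reactions shown share their class: either one, taken from left to right as drawn, is a 1,3-dipolar cycloaddition of an azomethine ylide to an alkene.

Both reactions have the same azomethine ylide on the left-hand side. In it, N2 carries a methyl group and a positive formal charge, C8 is a methylene end with a negative formal charge, and C9 is double-bonded to N2 and bears a cyano group. Beside the ylide stands an alkene with its double bond between C3 and C5 and a methyl group on C5. On the right-hand side of each reaction stands one molecule, built on a saturated five-membered ring with one nitrogen atom. The ring runs through N2, C8, C3, C5 and C9. Two bonds are new there: C9-C5 and C8-C3. C5-C3 drops to a single bond. The double bond between the nitrogen and the cyano-bearing carbon of the ylide has also become a single bond, and the right-hand side carries no formal charges. The one group that is changed stands on C3: a methylsulfonyl group, attached through sulfur, in the methylsulfonyl member, and a formyl group, attached through its carbon, in the formyl member. On the left-hand side, this group sits on a carbon of the alkene double bond. On the right-hand side, it sits on a ring carbon, and that carbon is itself an atom of the new bond C8-C3.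

The reaction energies compared are electronic ones, for the gas phase; the structures of reactants and products were optimised once, at B3LYP-D3(BJ)/def2-SVP, and both levels use them; a reaction energy is, for both members, the difference between the separate, relaxed molecules of the two sides, left-hand side subtracted from right-hand side; a difference of 1.0 kcal/mol or less is too close to call; above that, the lower reaction energy is the more negative or less positive one. Taken at B3LYP/def2-SVP, the reaction energy is -50.5 kcal/mol in the methylsulfonyl member's case and -42.7 kcal/mol in the formyl member's: a difference of 7.8 kcal/mol, and the methylsulfonyl member lies lower. At B3LYP-D3(BJ)/def2-SVP the methylsulfonyl member shows a reaction energy of -61.2 kcal/mol, the formyl member one of -51.3 kcal/mol; the two differ by 9.9 kcal/mol, with the methylsulfonyl member the lower. The formyl member's reaction energy less the methylsulfonyl member's equals the energy of an exchange on paper, in which the formyl member's reaction runs forwards and the methylsulfonyl member's backwards. Between B3LYP/def2-SVP and B3LYP-D3(BJ)/def2-SVP the shifts in reaction energy are -10.7 kcal/mol for the methylsulfonyl member, -8.6 kcal/mol for the formyl member: the difference goes from +7.8 kcal/mol to +9.9 kcal/mol, a change of 2.1 kcal/mol. The count for this class covers 381 pairs built from 354 reactions: a reaction energy shifts by 7.8 kcal/mol in the median, a difference by 0.7 kcal/mol (sizes only); eight in ten differences change by 1.3 kcal/mol at most; for the 302 pairs that can be ranked at B3LYP/def2-SVP, the ranking at B3LYP-D3(BJ)/def2-SVP is the same in 269, reversed in 2 and too close to call in 31; this pair was itself counted. Given a further pair from this class, the difference at B3LYP-D3(BJ)/def2-SVP can be put equal to the one at B3LYP/def2-SVP, a rule that is off by 1.3 kcal/mol or less eight times out of ten; the lower member stays the lower in 269 of 302 pairs that can be ranked; the 0.7 kcal/mol of a difference compares with 7.8 kcal/mol for a reaction energy on its own: at least double; the accuracy of either level is not what these counts test. For this pair the rule is off by 2.1 kcal/mol, a miss outside the 1.3 kcal/mol that covers eight pairs in ten; the methylsulfonyl member stays the lower member, at B3LYP/def2-SVP and at B3LYP-D3(BJ)/def2-SVP.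

How often such an estimate holds was counted on some computed cases of the class; for further cases it may hold less often.

B3LYP-D3(BJ)/def2-SVP puts the reaction energy too high: on the same geometries ωB97M-V/def2-TZVP gives -60.3 kcal/mol for the formyl member.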